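I start with the drawing. `CCC[C@H:5]1[CH2:8][C:7](=O)[O:9]1` is a four-membered ring holding an ester group. C5 carries a propyl group and one hydrogen. C5 is bonded to C8 and to O9. C8 is a plain methylene. C7 is the carbonyl carbon, and it is bonded to C8 and to O9. That gives four ring bonds: C5-C8, C8-C7, C7-O9 and O9-C5. I can pair them across the ring in two ways, and each pairing cuts the molecule into two pieces.

I write down the first pairing. `CCC[C@H:5]1[CH2:8][C:7](=O)[O:9]1>>CCC[CH:5]=[O:9].O=[C:7]=[CH2:8]` is the loss of a ketene. C8-C5 breaks and O9-C7 breaks. C8-C7 rises to a double bond, and C5-O9 rises to a double bond. The pieces are the aldehyde `CCCC=O` and ketene, `C=C=O`.

Now the second pairing. `CCC[C@H:5]1[CH2:8][C:7](=O)[O:9]1>>CCC[CH:5]=[CH2:8].O=[C:7]=[O:9]` is the loss of carbon dioxide. C8-C7 breaks and C5-O9 breaks. C8-C5 rises to a double bond, and O9-C7 rises to a double bond. The pieces are the alkene `C=CCCC` and carbon dioxide, `O=C=O`. The bonds that one path breaks are the bonds that the other path keeps. That is the fork, and I am settled on it.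

Next, what the structures alone suggested to a forecaster. The forecaster reasoned that C5-O9 would break readily on the carbon dioxide path. The forecaster argued that the propyl group on C5 would stabilize a developing positive charge there. It reasoned that the departing O9 would share its charge with the carbonyl oxygen. The forecaster expected that an alkene and carbon dioxide would be very stable products, and that this would pull the barrier down. The forecaster thought that the saturated carbon-carbon bond C8-C5 would get no comparable polar help. It judged that ketene would be a far less comfortable product than carbon dioxide. The forecaster expected that the carbon dioxide path would have the lower barrier, and it guessed a size for the gap.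

Energies are given in electronic energy at ωB97M-V/def2-TZVP//B3LYP-D3(BJ)/def2-SVP in the gas phase, unless something else is named, and a barrier is counted from the reactant at its lowest located minimum. The blind forecast that the loss of carbon dioxide path would have the lower barrier holds: the barrier in electronic energy above the reactant at its lowest located minimum at ωB97M-V/def2-TZVP//B3LYP-D3(BJ)/def2-SVP in the gas phase on the loss of a ketene path, 57.8 kcal/mol, is higher than that on the loss of carbon dioxide path, 40.5 kcal/mol. Now the size of the gap. The blind forecast of 13.0 kcal/mol for the gap by which the loss of carbon dioxide path would lie below the other, both barriers taken in electronic energy above the reactant at its lowest located minimum at ωB97M-V/def2-TZVP//B3LYP-D3(BJ)/def2-SVP in the gas phase, came out 4.3 kcal/mol too small.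

I move on to the transition states. The bond orders are of Wiberg's kind, in the IAO basis, at B3LYP-D3(BJ)/def2-SVP. I take the ketene path now. Its optimised structure has lengths of 2.27 Å for C8-C5 and 1.76 Å for O9-C7 at the transition state of the loss of a ketene path. The transition state of the loss of a ketene path is late.

I turn to the carbon dioxide path. Its saddle point shows lengths of 1.79 Å for C8-C7 and 2.16 Å for C5-O9 at the transition state of the loss of carbon dioxide path. At the transition state of the loss of carbon dioxide path, C8-C7 is less advanced than C5-O9. The transition state of the loss of carbon dioxide path is central.

Now I set the two barriers side by side. The barrier in electronic energy above the reactant at its lowest located minimum at ωB97M-V/def2-TZVP//B3LYP-D3(BJ)/def2-SVP in the gas phase of the loss of a ketene path lies 17.3 kcal/mol above that of the loss of carbon dioxide path. The loss of carbon dioxide path is favoured over the loss of a ketene path, of the paths computed.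

What sets the two saddle points apart? I ask one question at a time. How far have the breaking bonds come? The mean share of their change in bond order that the two breaking bonds have made at the transition state of the loss of carbon dioxide path, 60%, and that at the transition state of the loss of a ketene path, 62%, are about the same. How evenly do they move? The synchronicity at the transition state of the loss of carbon dioxide path, 0.69, is smaller than that at the transition state of the loss of a ketene path, 0.93.

I still owe the products a look. The reaction energy in electronic energy between the separate, relaxed molecules of the two sides at ωB97M-V/def2-TZVP//B3LYP-D3(BJ)/def2-SVP in the gas phase on the loss of a ketene path, 31.5 kcal/mol, is higher than that on the loss of carbon dioxide path, -6.2 kcal/mol.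

One last check on the barriers. The barrier in electronic energy above the reactant at its lowest located minimum at B3LYP-D3(BJ)/def2-SVP in the gas phase on the loss of carbon dioxide path, 36.0 kcal/mol, is lower than that on the loss of a ketene path, 54.1 kcal/mol.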